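Let me set the step down before I think about it: `CC[N:1]=[N+:3]=[N-:8].FC(F)(F)C[C:7]#[CH:2]>>CC[n:1]1[n:3][n:8][cH:2][c:7]1CC(F)(F)F`. Two bonds have to be made, N1-C7 and N8-C2. No bond is drawn as breaking. All atoms of both molecules end up in one molecule.

I take the left side of the drawing atom by atom. N1 bears the ethyl group. N1 is double-bonded to N3, and N3 carries the formal positive charge. N3 is double-bonded to N8, and N8 carries the formal negative charge. That makes a chain of three nitrogens, with the ethyl group at one end of it. In the second molecule, C7 and C2 share a triple bond. C2 carries the hydrogen. C7 carries a methylene group, and that methylene holds the trifluoromethyl group.

Now the right side. N1 is joined to C7, and N8 is joined to C2. N3 stands between N1 and N8. The hydrogen stays on C2. The product holds a ring of five atoms, three nitrogens and two carbons. The ethyl group and the side chain stand on neighbouring ring atoms.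

The step drawn here, read from left to right, is a 1,3-dipolar cycloaddition of an azide to an alkyne.

N1-C7 and N8-C2 are the two bonds I watch. Two matters stay open: where the transition state lies on the path, and how high its barrier stands. Energies need a convention, and I fix it now: the setting, unless another is named: electronic energy, B3LYP-D3(BJ)/def2-SVP, the gas phase, with a barrier measured from the complex of the two partners. Bonds need one too: by bond order is meant the Wiberg bond order in the IAO basis, by charge the IAO charge.

I follow the path from the reactant end now. I start with the pairs N1 and C7, N8 and C2. 3% of the way along the stretch of the path in which the bonds change, the electronic energy at B3LYP-D3(BJ)/def2-SVP in the gas phase lies 12.4 kcal/mol above the complex of the two partners; N1-C7 measures 2.45 Å (bond order 0.08), N8-C2 measures 2.49 Å (0.08).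

Where does the transition state lie? The transition state lies at 30% of the stretch of the path in which the bonds change.

How high is that barrier? The climb comes out as an 18.5 kcal/mol barrier in electronic energy above the complex of the two partners at B3LYP-D3(BJ)/def2-SVP in the gas phase. Beside it stands a 22.6 kcal/mol barrier in electronic energy above the complex of the two partners at ωB97M-V/def2-TZVP//B3LYP-D3(BJ)/def2-SVP in the gas phase.

How far have N1-C7 and N8-C2 come at that point? The two forming bonds have made 22% of their change in bond order at the transition state, on average: by that measure (under 40% early, over 60% late) it is early; where it lies on the way, in per cent of the stretch, is another measure. The path has a single stage.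

Next I read N1-C7 and N8-C2 once more. 97% of the way along the stretch of the path in which the bonds change, the electronic energy at B3LYP-D3(BJ)/def2-SVP in the gas phase lies 53.9 kcal/mol below the complex of the two partners; N1-C7 measures 1.46 Å (bond order 1.16), N8-C2 measures 1.40 Å (1.28).

The path goes on beyond the point at 97% of that stretch: the energy there is still 17.7 kcal/mol above the minimum at the product end of the path. The whole step has a reaction energy of -71.6 kcal/mol in electronic energy between the minima at the two ends of the path at B3LYP-D3(BJ)/def2-SVP in the gas phase.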